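`Clc1ccccc1[N:2]=[N+:8]=[N-:5].C[C:6]1=[CH:9]C1`

The azide of this step sits on a benzene ring, and the ring carbon next to the one bearing the azide carries a chlorine. The nitrogen attached to that ring is N2, the central nitrogen N8 carries the formal positive charge, and the terminal nitrogen N5 carries the formal negative charge. The partner is a cyclopropene: its ring double bond joins C6, which bears a methyl group, to C9, which bears a hydrogen, and a methylene carbon closes the three-membered ring. The reaction as drawn is `Clc1ccccc1[N:2]=[N+:8]=[N-:5].C[C:6]1=[CH:9]C1>>C[C@@:6]12C[C@@H:9]1[N:2](c1ccccc1Cl)[N:8]=[N:5]2`.

Reading across the arrow, N2 ends up on C9 and N5 on C6, so the nitrogen with the chlorophenyl ring meets the ring carbon with the hydrogen, and the terminal nitrogen meets the ring carbon with the methyl group. Each reacting carbon thus gains a nitrogen neighbour, and each end nitrogen of the azide gains a carbon neighbour. Two bonds form, N2-C9 and N5-C6, and the three nitrogens and two carbons make up a five-membered ring in the product. C9-C6 drops to a single bond, and the three-membered ring remains, now fused to the new ring along that bond. N2-N8 drops to a single bond. The product is drawn with a double bond between N8 and N5 and with no formal charges, and both C6 and C9 are stereocentres in it. At the saddle point, the reacting atoms form a ring of five atoms: N2, N8, N5, C6 and C9. How high is this saddle point?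

No structure was relaxed in a solvent: each number there rests on single points at the gas-phase geometries and is set against the gas phase; energies are electronic, at B3LYP-D3(BJ)/def2-SVP, the barrier counted from the complex of the two partners; 0.5 kcal/mol or less counts as about the same. The calculation finds a barrier of 16.5 kcal/mol in the gas phase. The structure at this saddle point carries the chlorophenyl ring on N2 and the methyl group on C6. With the conductor-like model, acetonitrile leaves the barrier unchanged to the tenth of a kcal/mol; toluene leaves it unchanged to the tenth of a kcal/mol: both count as about the same as in the gas phase. With SMD, acetonitrile lowers the barrier by 0.9 kcal/mol; toluene lowers it by 1.1 kcal/mol. The chlorine is bonded to the benzene ring and to none of the labelled atoms. Between the conductor-like model and SMD the barrier differs most for toluene: by 1.1 kcal/mol, SMD's being the lower. Charges are IAO charges. The labelled atoms are the three azide nitrogens N2, N8 and N5 and the two alkene carbons C6 and C9; at them N2-C9 and N5-C6 form, while C9-C6 and N2-N8 each drop to a single bond. Signs aside, the labelled atoms bear 0.25 e less charge at the transition state than at the reactant end of the path. Of every 100 steps computed alike whose labelled atoms bear over 0.10 e less charge, signs aside, at the transition state, acetonitrile in the conductor-like model lowers the barrier in 31, leaves it about the same in 36 and raises it in 33: this step is one of the 36 with about the same barrier; in SMD acetonitrile lowers this step's barrier.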